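`[BH3-:9][NH3+:6].COCC[C:8](C)=[O:4]`

What happens to H6-O4, H9-C8, H6-N6 and B9-H9 in `[BH3-:9][NH3+:6].COCC[C:8](C)=[O:4]>>[BH2:9][NH2:6].COCC[C@@H:8](C)[OH:4]`?

As drawn, from left to right, this step is a transfer of two hydrogens from an amine borane to a carbonyl group. Take the structures atom by atom. The amine borane, `[BH3-:9][NH3+:6]`, has B9 bonded to N6. B9 carries three hydrogens, H9 among them, and a formal negative charge; N6 carries three hydrogens, H6 among them, and a formal positive charge. The ketone, `COCC[C:8](C)=[O:4]`, has C8 double-bonded to O4, and C8 also carries a methyl group and a two-carbon chain that ends in a methoxy group. H6 passes from N6 to O4: H6-N6 breaks and H6-O4 forms. H9 passes from B9 to C8: B9-H9 breaks and H9-C8 forms. C8-O4 drops to a single bond. In `[BH2:9][NH2:6]`, B9 and N6 each carry two hydrogens and no formal charge. The alcohol `COCC[C@@H:8](C)[OH:4]` has H9, a hydroxyl group, the methyl group and the chain on C8, drawn with one defined configuration.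

As its zero a barrier has the separated molecules; the level is B3LYP-D3(BJ)/def2-SVP throughout, and the kind of energy is electronic; nothing was optimised in a solvent model: the gas-phase geometries are kept, and the energy in such a model is computed on them as they are. For this step a barrier of 10.9 kcal/mol in a conductor-like polarizable continuum model of acetonitrile stands beside one of 12.2 kcal/mol in the SMD (solvation model based on density) continuum model of acetonitrile: the change of model shifts the barrier by +1.3 kcal/mol. In the class as counted, 292 steps, the shifts centre on a median of +1.4 kcal/mol, with eight of ten inside +1.1 kcal/mol to +1.6 kcal/mol; this step, itself counted, lies within that span. Where a further step of this class comes in, the barrier in the conductor-like model of acetonitrile plus 1.4 kcal/mol serves as the estimate of the one in the SMD model of acetonitrile, plus or minus 0.3 kcal/mol (so far does the span reach from its median); the margin is on the shift alone, not on how true either model is. For the step at hand, 10.9 kcal/mol plus 1.4 kcal/mol gives 12.3 kcal/mol, beside 12.2 kcal/mol computed in the SMD model of acetonitrile, a distance of 0.1 kcal/mol, inside the margin; without the 1.4 kcal/mol of the rule the gap is 1.3 kcal/mol. For steps of this kind the more reliable ωB97M-V/def2-TZVP puts the gas-phase barrier about 6 kcal/mol higher than B3LYP-D3(BJ)/def2-SVP does.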